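How high is the barrier of this step, `C=N/[CH:6]=[CH:3]\[C:5](=C)[CH:9](O)[CH3:2]>>O[CH:9]=[CH2:2].C=N[CH2:6][CH:3]=[C:5]=C`, and what margin goes with it on a further step of its class?

The ring of atoms in which the bonds change has six members at the saddle point: C6, C3, C5, C9, C2 and H2. Sorted by what happens to the bonds, this step stands with steps that start from one molecule, from two public data sets, recomputed at one level, in which likewise a carbon-hydrogen bond forms, a carbon-carbon bond breaks, a carbon-hydrogen bond breaks, two carbon-carbon single bonds become double bonds and a carbon-carbon double bond becomes a single bond. Membership goes by the changing bonds and by which of them share an atom, not by what else the molecule bears; the largest member has 10 non-hydrogen atoms.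

The reactant is one open chain. C6 carries the imine nitrogen, whose other partner is a methylene end, and a double bond joins C6 to C3, with the nitrogen and C5 drawn cis across it. C5 bears a methylene end of its own through a double bond and links C3 to C9. C9 bears the hydroxyl group and one hydrogen, and it holds C2, a methyl carbon, of which H2 is one hydrogen.

In the step, C2-H2 breaks and C6-H2 forms. C9-C5 breaks, and the one molecule becomes two. C9-C2 rises to a double bond, which makes vinyl alcohol, an enol with its hydroxyl group on C9. C5-C3 rises to a double bond and C6-C3 drops to a single bond: C5 now carries two double bonds, the centre of an allene, and C6 is a methylene group between C3 and the nitrogen.

B3LYP-D3(BJ)/def2-SVP, gas phase, for energies, geometries and harmonic frequencies alike; in this class one molecule passes through the saddle point, and both barriers count from the minimum at the reactant end of the path. To the electronic barrier is added the change in zero-point energy, the energy that a molecule's vibrations keep even at absolute zero. This step's barrier: 66.3 kcal/mol in electronic energy, 61.1 kcal/mol with zero-point energy; the correction is -5.2 kcal/mol. Counted over 41 of the class's steps, the correction has a median of -4.3 kcal/mol; the middle four fifths reach from -5.2 kcal/mol to -3.6 kcal/mol; the step told here lies at the lower end of that range. An estimate for a further step of the class: its electronic barrier with 4.3 kcal/mol taken off, give or take 0.9 kcal/mol; at least four counted steps in five bear that out. The rule's answer for this step is 62.0 kcal/mol, the calculated barrier 61.1 kcal/mol; they part by 0.9 kcal/mol: inside the margin. With the geometries unchanged, a better level, ωB97M-V/def2-TZVP, gives this step an electronic barrier of 74.7 kcal/mol.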